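The ring in `COC(OC)[C@H:9]1[CH2:6][C:3](C(F)(F)F)=[N:5]1` has four atoms: C3, N5, C9 and C6. C3 carries the trifluoromethyl group and is double-bonded to N5. C9 carries one hydrogen and the dimethoxymethyl group and is joined to N5. C6 is the ring's methylene carbon, joined to both C3 and C9. The step as drawn is `COC(OC)[C@H:9]1[CH2:6][C:3](C(F)(F)F)=[N:5]1>>COC(OC)/[CH:9]=[N:5]\[C:3](C(F)(F)F)=[CH2:6]`.

As drawn, from left to right, this step is a four-electron ring opening of a 1-azetine.

Reading across the arrow, C6-C9 breaks. The ring opens to a chain, with C3 still joined to N5 and N5 still joined to C9. On the product side, C6-C3 rises to a double bond, N5-C9 rises to a double bond, and C3-N5 drops to a single bond.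

How stretched is C6-C9 at the saddle point? How much double-bond character do the other ring bonds carry there? Does either carbon of the breaking bond take up charge?

The charges are IAO charges and the bond orders are of Wiberg's kind, in the IAO basis, at B3LYP-D3(BJ)/def2-SVP. The optimised reactant has a C6-C9 distance of 1.56 Å at the reactant end of the path, and the saddle point has a C6-C9 distance of 2.14 Å at the transition state. There the calculation has a bond order of 0.53 for C6-C9, and C6-C9 has covered 49% of the way to its product bond order. Around the rest of the reacting atoms, the saddle point shows a bond order of 1.36 for C6-C3, a bond order of 1.37 for N5-C9 and a bond order of 1.49 for C3-N5. This is a central transition state, and the path runs in one stage.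

Now the charges on the two carbons that part. The optimised reactant shows C6 with a charge of -0.29 e at the reactant end of the path and C9 with a charge of 0.01 e. The saddle point shows C6 with a charge of -0.30 e at the transition state and C9 with a charge of 0.03 e.

What does it cost to reach that point? Unless something else is named, an energy here is an electronic energy at ωB97M-V/def2-TZVP on geometries from B3LYP-D3(BJ)/def2-SVP in the gas phase and a barrier is counted from the minimum at the reactant end of the path. The climb comes out as a 39.1 kcal/mol barrier above the minimum at the reactant end of the path, in electronic energy at ωB97M-V/def2-TZVP//B3LYP-D3(BJ)/def2-SVP in the gas phase.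

And where does the step end? It closes with a reaction energy of 3.2 kcal/mol between the minima at the two ends of the path, in electronic energy at ωB97M-V/def2-TZVP//B3LYP-D3(BJ)/def2-SVP in the gas phase.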